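A: Which atoms and bonds change in this step, and what does each side look like?

B: Look at the groups on the reacting atoms in `C[C:9]([CH3:6])=[CH:8]/[C:1](C)=[N:4]/c1ccccc1>>C[C:9](=[CH2:6])/[CH:8]=[C:1](/C)[NH:4]c1ccccc1`: C9 carries two methyl groups, one of them being C6 with H6 on it; C8 carries a single hydrogen and joins C9 to C1; C1 carries a methyl group of its own; and N4 carries a phenyl ring.

The step drawn here, read from left to right, is a [1,5] sigmatropic shift of hydrogen from a methyl group, cis to the imine carbon and facing the lone pair of nitrogen, to the nitrogen of a 1-azadiene, giving a dienamine.

On the left stands the azadiene, with a carbon-carbon double bond between C9 and C8 and a carbon-nitrogen double bond between C1 and N4, the two linked through the single bond C8-C1. N4 has no hydrogen on this side, and C6 has three. On the right stands the dienamine, in which N4 is an amine nitrogen holding the former H6 and the phenyl ring, and C6 is a methylene end with two hydrogens. On the product side H6-N4 is new and H6-C6 is gone. Along the chain, C6-C9 rises to a double bond, C9-C8 drops to a single bond, C8-C1 rises to a double bond, and C1-N4 drops to a single bond.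

The comparison is of electronic energies in the gas phase; the two levels differ in how the energy is computed, not in the structures: the geometries are those of B3LYP-D3(BJ)/def2-SVP; each reaction energy is taken between the reactant and the product, each at its lowest located minimum.

At M06-2X/def2-TZVP this step's reaction energy is 3.4 kcal/mol; at ωB97M-V/def2-TZVP it is 4.8 kcal/mol; that is a shift of +1.4 kcal/mol.

Over 193 counted steps of this class, shifts run from +0.6 kcal/mol to +1.5 kcal/mol in eight cases of ten, with a median of +1.1 kcal/mol; among those counted, this step lies inside that span.

On a further step of the class, the estimate of the reaction energy at ωB97M-V/def2-TZVP is the value at M06-2X/def2-TZVP plus 1.1 kcal/mol, give or take 0.5 kcal/mol (how far that span reaches from its median); what the margin covers is the shift's spread among the counted steps, not the error of either level.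

Worked on this step, 3.4 kcal/mol plus 1.1 kcal/mol makes 4.5 kcal/mol; the calculation at ωB97M-V/def2-TZVP has 4.8 kcal/mol, 0.3 kcal/mol away, inside the margin; the rule aside, 1.4 kcal/mol separates the value at M06-2X/def2-TZVP from the value at ωB97M-V/def2-TZVP.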